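The question is how this step runs from its reactant end to its product end, where its transition state lies and how its bonds change in relation to one another: `C[Se@@:3](=[O:4])[C:2]1(CC#N)CC[CH2:9]1>>C[Se:3][OH:4].N#CC[C:2]1=[CH:9]CC1`.

H9-O4 has to form, while H9-C9 and C2-Se3 have to break. The reactant `C[Se@@:3](=[O:4])[C:2]1(CC#N)CC[CH2:9]1` has a ring of four carbon atoms. C2 is one atom of that ring; it bears the cyanomethyl group and is bonded to Se3, and the selenium also carries a methyl group and the doubly bonded O4. C9 is the ring neighbour of C2 and holds H9. On the selenium side, the drawn product `C[Se:3][OH:4]` has Se3 bonded to the methyl group and to O4, with the former H9 on O4. On the carbon side, `N#CC[C:2]1=[CH:9]CC1` keeps the ring of four carbon atoms and the cyanomethyl group on C2. In the drawing, C9-C2 rises to a double bond and Se3-O4 drops to a single bond. H9, O4, Se3, C2 and C9 are the reacting atoms, and at the transition state they form a ring of five atoms.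

The step drawn here, read from left to right, is a selenoxide syn elimination.

Here the level is B3LYP-D3(BJ)/def2-SVP in the gas phase, energies are told in electronic energy and a barrier is measured from the minimum at the reactant end of the path, save where something else is named. The bond orders are of Wiberg's kind, in the IAO basis. The path has a single stage.

Where on the path does the transition state lie? 48% of the stretch of the path in which the bonds change lies before the transition state. How far have the forming and breaking bonds come by then? The three forming and breaking bonds have made 49% of their change in bond order at the transition state, on average: by that measure (under 40% early, over 60% late) it is central; where it lies on the way, in per cent of the stretch, is another measure.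

Watch H9 between C9 and O4, and C2 against Se3: once 48% of the stretch of the path in which the bonds change lies behind, the electronic energy at B3LYP-D3(BJ)/def2-SVP in the gas phase has come to 18.5 kcal/mol above the minimum at the reactant end of the path; H9-O4 measures 1.27 Å (bond order 0.42), H9-C9 measures 1.33 Å (0.48), C2-Se3 measures 2.50 Å (0.42). The computed climb to this saddle point amounts to a barrier of 18.5 kcal/mol at B3LYP-D3(BJ)/def2-SVP in the gas phase, in electronic energy, above the minimum at the reactant end of the path. Beside it stands a barrier of 26.3 kcal/mol at ωB97M-V/def2-TZVP//B3LYP-D3(BJ)/def2-SVP in the gas phase, in electronic energy, above the minimum at the reactant end of the path.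

Do H9-C9 and H9-O4 change one after the other, or together? Along the path H9-C9 and H9-O4 change together. Which of the two stands further along at the transition state? At the transition state, H9-C9 and H9-O4 are about equally far along. What share of the stretch has passed when C2-Se3 has made half of its change? C2-Se3 has made half of its change by 49% of the stretch of the path in which the bonds change.

Toward the close of the stretch, H9-O4, H9-C9 and C2-Se3 are again the bonds to read: once 97% of the stretch of the path in which the bonds change lies behind, the electronic energy at B3LYP-D3(BJ)/def2-SVP in the gas phase has come to 2.7 kcal/mol above the minimum at the reactant end of the path; H9-O4 measures 0.98 Å (bond order 0.81), H9-C9 measures 1.94 Å (0.06), C2-Se3 measures 2.87 Å (0.08).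

At 97% of that stretch the path is not yet at its end: the energy there lies 5.4 kcal/mol above the minimum at the product end of the path. The step has a -2.7 kcal/mol reaction energy at B3LYP-D3(BJ)/def2-SVP in the gas phase, in electronic energy, between the minima at the two ends of the path.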